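`C[C:5](C/[CH:7]=[CH:1]\N)=[C:9]=O`

The bonds that have to change are C5-C7, C1-C9, C5-C9 and C1-C7 in `C[C:5](C/[CH:7]=[CH:1]\N)=[C:9]=O>>C[C:5]12C[CH:7]1[CH:1](N)[C:9]2=O`. Sorted by what happens to the bonds, this step stands with steps that start from one molecule, from a public data set, recomputed alike, in which likewise two carbon-carbon bonds form and two carbon-carbon double bonds become single bonds. For the class it counts which bonds change and which of them share an atom, nothing else in the molecule; no member has more than 9 non-hydrogen atoms. The reactant is one open chain with a ketene at one end and an alkene bearing an amino group at the other. In the ketene, C9 carries the oxygen and is double-bonded to C5, and C5 carries a methyl group and the methylene group of the chain. That methylene group is bonded to C7, C7 is double-bonded to C1, and C1 carries the amino group. C7 and C1 each carry one hydrogen, and the methylene group and the amino group are drawn cis across that double bond. C5-C7 forms between the ketene carbon with the methyl group and the alkene carbon next to the methylene group. C1-C9 forms between the alkene carbon with the amino group and the ketene carbon with the oxygen. C5-C9 drops to a single bond, and C1-C7 drops to a single bond. At the saddle point C1, C5, C7 and C9 form a ring of four atoms. The product has two new rings sharing the new bond C5-C7: a four-membered ketone ring of C1, C5, C7 and C9, and a three-membered ring of C5, C7 and the methylene carbon. C5 now bears four carbons, and C1 bears the amino group next to the ketone carbon C9. On geometries from B3LYP-D3(BJ)/def2-SVP throughout: electronic energies in the gas phase, with barriers from the minimum at the reactant end of the path. This step's barrier reads 34.5 kcal/mol at B3LYP/def2-SVP and 34.3 kcal/mol at B3LYP-D3(BJ)/def2-SVP, a move by -0.2 kcal/mol. Its class, 53 steps computed alike, has a median of -0.3 kcal/mol for that change, with eight of ten from -1.6 kcal/mol to +0.1 kcal/mol: this step lies inside that span. The class's median move is small, -0.3 kcal/mol, so it is the allowance that counts; take the barrier at B3LYP/def2-SVP of a next step computed alike and add the median of its class; the barrier at B3LYP-D3(BJ)/def2-SVP should lie within 1.3 kcal/mol of that: the sum lay that near in eight of ten or more of the steps counted. With nothing added this step's barrier at B3LYP/def2-SVP lies 0.2 kcal/mol from the one at B3LYP-D3(BJ)/def2-SVP; the class's median brings it to 34.2 kcal/mol, which is 0.1 kcal/mol off: within the allowance. The 53 steps counted include this step.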